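Take `C1CCC([C:1](/[CH:2]=[CH:4]\[CH3:7])=[O:3])C1>>C1CCC(/[C:1](=[CH:2]/[CH:4]=[CH2:7])[OH:3])C1`: the bond H7-O3 has to be made and the bond H7-C7 has to be broken. Reading the drawing as a synthetic chemist, I see a hydrogen on the methyl carbon C7 that has to reach the carbonyl oxygen O3 at the other end of the chain C7, C4, C2, C1. Along that chain, C7-C4 gains double-bond character, C2-C1 rises to a double bond, C4-C2 drops to a single bond and C1-O3 drops to a single bond. C1 also carries a five-membered carbon ring, and the drawing changes none of its bonds. As drawn, from left to right, this step is a [1,5] sigmatropic shift of hydrogen from a methyl group, cis to the carbonyl group, to the oxygen of an enone or enal, giving a dienol.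

The saddle point and the minima on both sides were optimised at B3LYP-D3(BJ)/def2-SVP, and every other level here is a single point on those same structures. Before I plan around this step, I have some plain questions. How high is the barrier at the level that produced the structures? What figure does each other level put on this saddle point? What does each level give for the two ends of the step? And how far does each barrier stand from the one at the geometry's own level? A word on the energies: unless something else is named, an energy here is an electronic energy at B3LYP-D3(BJ)/def2-SVP in the gas phase and a barrier is counted from the reactant at its lowest located minimum.

The geometry's own level has a barrier that comes to 30.1 kcal/mol in electronic energy above the reactant at its lowest located minimum at B3LYP-D3(BJ)/def2-SVP in the gas phase. The next single point on these structures yields a barrier that comes to 31.4 kcal/mol in electronic energy above the reactant at its lowest located minimum at M06-2X/def2-TZVP//B3LYP-D3(BJ)/def2-SVP in the gas phase. Three levels remain, one name on three basis sets. The calculation with the opening basis set arrives at a barrier that comes to 32.0 kcal/mol in electronic energy above the reactant at its lowest located minimum at ωB97X-D/def2-SVP//B3LYP-D3(BJ)/def2-SVP in the gas phase. The second basis set yields a barrier that comes to 32.2 kcal/mol in electronic energy above the reactant at its lowest located minimum at ωB97X-D/def2-TZVP//B3LYP-D3(BJ)/def2-SVP in the gas phase. The third one yields a barrier that comes to 32.5 kcal/mol in electronic energy above the reactant at its lowest located minimum at ωB97X-D/6-311+G(d,p)//B3LYP-D3(BJ)/def2-SVP in the gas phase.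

Now the two ends of the step, in the same order. The geometry's own level has a reaction energy of 10.9 kcal/mol in electronic energy between the reactant and the product, each at its lowest located minimum at B3LYP-D3(BJ)/def2-SVP in the gas phase. The next level has a reaction energy of 7.9 kcal/mol in electronic energy between the reactant and the product, each at its lowest located minimum at M06-2X/def2-TZVP//B3LYP-D3(BJ)/def2-SVP in the gas phase. Through the three basis sets, the calculation opens with a reaction energy of 12.0 kcal/mol in electronic energy between the reactant and the product, each at its lowest located minimum at ωB97X-D/def2-SVP//B3LYP-D3(BJ)/def2-SVP in the gas phase. Then comes a reaction energy of 10.6 kcal/mol in electronic energy between the reactant and the product, each at its lowest located minimum at ωB97X-D/def2-TZVP//B3LYP-D3(BJ)/def2-SVP in the gas phase. The third entry is a reaction energy of 10.9 kcal/mol in electronic energy between the reactant and the product, each at its lowest located minimum at ωB97X-D/6-311+G(d,p)//B3LYP-D3(BJ)/def2-SVP in the gas phase.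

That leaves the barriers, each level held against the one that made the structures. Take the single point that stands apart from the three: set against B3LYP-D3(BJ)/def2-SVP, M06-2X/def2-TZVP//B3LYP-D3(BJ)/def2-SVP raises the barrier, counted from the reactant at its lowest located minimum, by 1.3 kcal/mol; both barriers are in electronic energy in the gas phase. For the opening basis set of the three, set against B3LYP-D3(BJ)/def2-SVP, ωB97X-D/def2-SVP//B3LYP-D3(BJ)/def2-SVP raises the barrier, counted from the reactant at its lowest located minimum, by 1.9 kcal/mol; both barriers are in electronic energy in the gas phase. With the second, set against B3LYP-D3(BJ)/def2-SVP, ωB97X-D/def2-TZVP//B3LYP-D3(BJ)/def2-SVP raises the barrier, counted from the reactant at its lowest located minimum, by 2.1 kcal/mol; both barriers are in electronic energy in the gas phase. And with the third, set against B3LYP-D3(BJ)/def2-SVP, ωB97X-D/6-311+G(d,p)//B3LYP-D3(BJ)/def2-SVP raises the barrier, counted from the reactant at its lowest located minimum, by 2.4 kcal/mol; both barriers are in electronic energy in the gas phase.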